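`C/[N+:9]([CH2-:7])=[CH:1]\C#N.CN(C)[CH:6]=[CH2:5]`

A cyano group sits on C1, a dimethylamino group on C6, and a methyl group on N9, the atom next to C1, in the step as drawn: `C/[N+:9]([CH2-:7])=[CH:1]\C#N.CN(C)[CH:6]=[CH2:5]>>CN(C)[C@@H:6]1[CH2:7][N:9](C)[C@H:1](C#N)[CH2:5]1`.

As drawn, from left to right, this step is a 1,3-dipolar cycloaddition of an azomethine ylide to an alkene.

What does the ylide bring to the step? Its three reacting atoms form the chain C7, N9, C1. C7 is a methylene end with a formal negative charge, N9 has a formal positive charge, and a double bond joins N9 to C1, which bears one hydrogen.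

What does the alkene bring? C6 bears one hydrogen, and C5 is a methylene end.

Which bonds change? C1-C5 forms between the cyano-bearing carbon and the methylene end of the alkene. C7-C6 forms between the methylene end of the ylide and the amino-bearing carbon. C5-C6 drops to a single bond.

What is new in the product? A five-membered ring closes through C1, C5, C6, C7 and N9. N9 is now a neutral ring nitrogen, and C1 and C6 each have four single bonds.

Gas phase, electronic energies, barriers from the separated molecules; the geometries come from B3LYP-D3(BJ)/def2-SVP. 4.7 kcal/mol at B3LYP-D3(BJ)/def2-SVP, 8.3 kcal/mol at B3LYP-D3(BJ)/def2-TZVP: this step's barrier moves by +3.6 kcal/mol between the two. The 61 steps of its class computed alike show +3.4 kcal/mol in the median for that change, eight of ten between +2.9 kcal/mol and +4.0 kcal/mol: this step lies inside that span. For a next step computed alike expect the barrier at B3LYP-D3(BJ)/def2-TZVP within 0.6 kcal/mol of its barrier at B3LYP-D3(BJ)/def2-SVP plus the class's median: in the class itself that held for eight of ten or more of the steps. This step's own barriers, 4.7 kcal/mol at B3LYP-D3(BJ)/def2-SVP and 8.3 kcal/mol at B3LYP-D3(BJ)/def2-TZVP, differ by 3.6 kcal/mol; the class's median added gives a sum of 8.1 kcal/mol, 0.2 kcal/mol away: within the allowance. This step is one of the 61 steps counted.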